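`c1sc2c[c:5]([C:1](=[O:4])[NH:8][c:3]3c(COc4ccncc4)ccc[cH:7]3)[n:6](C)c2c1`

Both sides of this step hold the same skeleton: a pyrrole fused to a thiophene, a methyl on N6, the amide carbonyl C1 on pyrrole carbon C5, and on N8 a benzene ring whose side chain runs through an ether oxygen to a pyridine ring.

`c1sc2c[c:5]([C:1](=[O:4])[NH:8][c:3]3c(COc4ccncc4)ccc[cH:7]3)[n:6](C)c2c1`

The moving part is C1-N8, with the pyrrole at one end and the benzene ring at the other. What happens here is a rotation about the carbon-nitrogen bond of an N-aryl amide.

The forecast came first, made from the structures, the kind of step and a remark on the starting form, with no number in view. The forecaster read the start as the less favoured cis amide, its substituted benzene ring pressed against the pyrrole and the methyl on N6, and the end as the ordinary trans amide, where that ring could lie nearly flat and the hydrogen on C7 could touch O4. The step therefore looked downhill, by the usual anilide margin plus some relief of crowding, while the ether oxygen could accept a weak hydrogen bond from H8 in both forms and so largely cancelled out. For the barrier, the forecaster began from the resonance a simple amide loses on twisting, then trimmed it, as the benzene ring drew on the nitrogen lone pair and the electron-rich pyrrole donated into the carbonyl, both weakening the double-bond character of C1-N8. Starting from the higher cis minimum took off a further share. At the transition state the lone pair was pictured perpendicular to the carbonyl system, with N8 pyramidalised and C1-N8 stretched almost to a single bond.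

The origin of energies and coordinates is the neural network potential OrbMol v2. H8 and C3 trade places: H8 is on the side of O4 at the start, C3 at the end. The measure is gas-phase electronic energy, from the first minimum, if nothing else is said. The step asks for a climb of 8.9 kcal/mol in electronic energy to the saddle point and carries a free energy barrier of 9.0 kcal/mol at 298 K and one atmosphere (low modes after Grimme). The barrier is that of a single initial conformer. The second minimum sits 3.5 kcal/mol below the first in electronic energy. The free energy of the step at 298 K comes to -3.1 kcal/mol. The end then faces a barrier of 12.4 kcal/mol in electronic energy for the way back. OrbMol v2 imitates ωB97M-V/def2-TZVPD.

At the saddle point C1-N8 is 1.44 Å; it is 1.38 Å at the start and 1.37 Å at the end. The sum of the three bond angles at N8 goes from 359° at the start to about 340° at the transition state and to 357° at the end. At the saddle point H8 and C3 straddle the carbonyl plane and lean toward O4. The torsion angle O4-C1-N8-H8 reads 70° in the transition state, against about 10° at the start and about 165° at the end. On the pyrrole side, a turn about C5-C1 comes with the motion, and the tilt about C5-C1, counted from flat, reads about 0° at the transition state, against about 25° at the start and about 20° at the end. At the benzene ring, a turn about N8-C3 comes with the motion, and at the start the departure from flat about N8-C3 is about 35°, at the saddle point about 25°, at the end about 20°. Only one of the two ways over the top was followed.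

Now the verdicts. For the barrier in electronic energy the forecast was 13.0 kcal/mol, 4.1 kcal/mol too high. The guess of -4.0 kcal/mol for end minus start in electronic energy came out 0.5 kcal/mol too low. The forecast of 1.43 Å for the axis at the saddle point was 0.01 Å too short.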